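How high is the barrier of `COC(OC)c1ccc(-[c:1]2[n:6][s:9][c:7](=O)[o:2]2)cc1>>COC(OC)c1ccc([C:1]#[N+:6][S-:9])cc1.O=[C:7]=[O:2]`, and how far does that number differ from level to level on one set of optimised structures?

Two bonds have to break, C1-O2 and S9-C7, and no bond marked as new has to form. The drawn reactant holds a five-membered ring, and a benzene ring stands on it, with a carbon bearing two methoxy groups at the para position. C7 carries a carbonyl oxygen as well as O2. In the drawn products, C7-O2 stands as a double bond and C1-N6 as a triple bond. N6 carries a formal plus charge and S9 a formal minus charge. As drawn, from left to right, this step is a loss of carbon dioxide from a 1,3,4-oxathiazol-2-one to a nitrile sulfide.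

The saddle point and the minima on both sides were optimised at B3LYP-D3(BJ)/def2-SVP in gas phase, and every other level here is a single point on those structures. Two questions are open. What do barrier and reaction energy come to at the level of the geometry, and what do they come to at each of the other levels?

Energies are given in electronic energy at B3LYP-D3(BJ)/def2-SVP in the gas phase, unless something else is named, and a barrier is counted from the reactant at its lowest located minimum. The step faces a barrier of 33.7 kcal/mol in electronic energy above the reactant at its lowest located minimum at B3LYP-D3(BJ)/def2-SVP in the gas phase. Between its two sides the calculation finds a reaction energy of 14.5 kcal/mol in electronic energy between the separate, relaxed molecules of the two sides at B3LYP-D3(BJ)/def2-SVP in the gas phase.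

The basis set is the first thing to change. Single points then give a barrier of 33.0 kcal/mol in electronic energy above the reactant at its lowest located minimum at B3LYP-D3(BJ)/def2-TZVP//B3LYP-D3(BJ)/def2-SVP in the gas phase. The two sides stand at a reaction energy of 11.5 kcal/mol in electronic energy between the separate, relaxed molecules of the two sides at B3LYP-D3(BJ)/def2-TZVP//B3LYP-D3(BJ)/def2-SVP in the gas phase. In electronic energy in the gas phase, the change from B3LYP-D3(BJ)/def2-SVP to B3LYP-D3(BJ)/def2-TZVP//B3LYP-D3(BJ)/def2-SVP moves the barrier, counted from the reactant at its lowest located minimum, by 0.6 kcal/mol, which counts as about the same.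

Now the basis set of the geometry stays and the functional changes. The saddle point now comes out with a barrier of 39.8 kcal/mol in electronic energy above the reactant at its lowest located minimum at PBE0-D3(BJ)/def2-SVP//B3LYP-D3(BJ)/def2-SVP in the gas phase. For the two sides the result is a reaction energy of 21.4 kcal/mol in electronic energy between the separate, relaxed molecules of the two sides at PBE0-D3(BJ)/def2-SVP//B3LYP-D3(BJ)/def2-SVP in the gas phase. In electronic energy in the gas phase, the change from B3LYP-D3(BJ)/def2-SVP to PBE0-D3(BJ)/def2-SVP//B3LYP-D3(BJ)/def2-SVP raises the barrier, counted from the reactant at its lowest located minimum, by 6.1 kcal/mol.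

Two further levels share one basis set and differ in functional. The first of them yields a barrier of 38.0 kcal/mol in electronic energy above the reactant at its lowest located minimum at M06-2X/6-311+G(d,p)//B3LYP-D3(BJ)/def2-SVP in the gas phase. Its figure for the two sides is a reaction energy of 15.3 kcal/mol in electronic energy between the separate, relaxed molecules of the two sides at M06-2X/6-311+G(d,p)//B3LYP-D3(BJ)/def2-SVP in the gas phase. In electronic energy in the gas phase, the change from B3LYP-D3(BJ)/def2-SVP to M06-2X/6-311+G(d,p)//B3LYP-D3(BJ)/def2-SVP raises the barrier, counted from the reactant at its lowest located minimum, by 4.3 kcal/mol. The second of them yields a barrier of 37.9 kcal/mol in electronic energy above the reactant at its lowest located minimum at ωB97X-D/6-311+G(d,p)//B3LYP-D3(BJ)/def2-SVP in the gas phase. Beside that barrier stands a reaction energy of 14.5 kcal/mol in electronic energy between the separate, relaxed molecules of the two sides at ωB97X-D/6-311+G(d,p)//B3LYP-D3(BJ)/def2-SVP in the gas phase. In electronic energy in the gas phase, the change from B3LYP-D3(BJ)/def2-SVP to ωB97X-D/6-311+G(d,p)//B3LYP-D3(BJ)/def2-SVP raises the barrier, counted from the reactant at its lowest located minimum, by 4.2 kcal/mol.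

The remaining level keeps that second functional and takes the basis set of the first single point. The calculation there arrives at a barrier of 40.7 kcal/mol in electronic energy above the reactant at its lowest located minimum at ωB97X-D/def2-TZVP//B3LYP-D3(BJ)/def2-SVP in the gas phase. The two sides come to a reaction energy of 16.8 kcal/mol in electronic energy between the separate, relaxed molecules of the two sides at ωB97X-D/def2-TZVP//B3LYP-D3(BJ)/def2-SVP in the gas phase. In electronic energy in the gas phase, the change from B3LYP-D3(BJ)/def2-SVP to ωB97X-D/def2-TZVP//B3LYP-D3(BJ)/def2-SVP raises the barrier, counted from the reactant at its lowest located minimum, by 7.0 kcal/mol.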